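Take the bonds you have to make in `COC/[CH:2]=[CH:1]/[CH:9]=[CH2:5].N#C[C:6]#[C:3]C#N>>COC[C@H:2]1[CH:1]=[CH:9][CH2:5][C:6](C#N)=[C:3]1C#N`: C5-C6 and C2-C3. As drawn, no bond breaks outright. What happens to the rest of the skeleton? C5-C9 and C1-C2 each drop to a single bond, C9-C1 rises to a double bond, and C6-C3 drops to a double bond. Read the product and you find a new carbon ring: C2 carries the methoxymethyl group, and C6 and C3 each keep a cyano group. The step drawn here, read from left to right, is a Diels-Alder reaction with an alkyne as the dienophile. At the saddle point the reacting atoms form a ring of six atoms.

So how high is that saddle point, and how far does the number differ from one level to another? Both questions are open, so let us take them in turn. Here the level is B3LYP-D3(BJ)/def2-SVP in the gas phase, energies are told in electronic energy and a barrier is measured from the separated molecules, save where something else is named. The saddle point and the minima on both sides were optimised at this level, and every other level you meet today is a single point on those structures. For the step you are looking at, the calculation arrives at a 9.0 kcal/mol barrier in electronic energy above the separated molecules at B3LYP-D3(BJ)/def2-SVP in the gas phase. The step as a whole comes out as a -66.5 kcal/mol reaction energy in electronic energy between the separate, relaxed molecules of the two sides at B3LYP-D3(BJ)/def2-SVP in the gas phase.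

Now keep the basis set and take away the dispersion term. Here you get a 19.4 kcal/mol barrier in electronic energy above the separated molecules at B3LYP/def2-SVP//B3LYP-D3(BJ)/def2-SVP in the gas phase. For the step as a whole you get a -57.2 kcal/mol reaction energy in electronic energy between the separate, relaxed molecules of the two sides at B3LYP/def2-SVP//B3LYP-D3(BJ)/def2-SVP in the gas phase. What is the dispersion term worth for this saddle point? At B3LYP-D3(BJ)/def2-SVP, in electronic energy, the D3(BJ) dispersion term lowers the barrier, counted from the separated molecules, by 10.4 kcal/mol.

Our last level brings another functional and another basis set. On the same structures, you now read a 13.9 kcal/mol barrier in electronic energy above the separated molecules at ωB97X-D/6-311+G(d,p)//B3LYP-D3(BJ)/def2-SVP in the gas phase. Across the whole step, the calculation has a -71.0 kcal/mol reaction energy in electronic energy between the separate, relaxed molecules of the two sides at ωB97X-D/6-311+G(d,p)//B3LYP-D3(BJ)/def2-SVP in the gas phase. And the shift against the level of the geometry? From B3LYP-D3(BJ)/def2-SVP to ωB97X-D/6-311+G(d,p)//B3LYP-D3(BJ)/def2-SVP the barrier, counted from the separated molecules, rises by 4.9 kcal/mol; both barriers are in electronic energy in the gas phase.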